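At the reactant end of the path, before any bond has started to change, there is one molecule, the sultine `CC(=O)OC1=CCO[S@@](=O)C1`. With its reacting atoms labelled, it reads `CC(=O)O[C:9]1=[CH:2][CH2:7][O:5][S@@:4](=O)[CH2:3]1`. The whole step as drawn is `CC(=O)O[C:9]1=[CH:2][CH2:7][O:5][S@@:4](=O)[CH2:3]1>>CC(=O)O[C:9]([CH:2]=[CH2:7])=[CH2:3].O=[S:4]=[O:5]`. As drawn, from left to right, this step is a retro-hetero-Diels-Alder loss of sulfur dioxide from a sultine to a diene.

The sultine contains a six-membered ring. Going round it one meets C9, C2, C7, O5, S4 and C3, and C3 is bonded back to C9. The ring holds a single carbon-carbon double bond, C9-C2, and a sulfur-oxygen single bond, O5-S4. C7 and C3 are both methylene carbons: C7 is bonded to the ring oxygen O5, and C3 to the sulfur S4. C2 carries one hydrogen. C9 carries no hydrogen; its substituent is an acetate ester group, attached through the ester oxygen. This group therefore stands on neither end of a breaking bond, but on the carbon next to C3. Besides O5 and C3, S4 bears an oxygen outside the ring, drawn with a double bond, and S4 is drawn with a defined configuration.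

Two bonds break, C3-S4 and C7-O5, and they are the two bonds that tie the sulfur unit to the carbon chain. No pair of atoms that stood apart in the sultine becomes bonded. The remaining changes lie in bonds already present. C3-C9 rises to a double bond, C2-C7 rises to a double bond, and C9-C2 drops to a single bond. On the sulfur side, O5-S4 rises to a double bond.

One molecule thus gives two. The carbon chain comes away as the diene `C=CC(=C)OC(C)=O`, labelled `CC(=O)O[C:9]([CH:2]=[CH2:7])=[CH2:3]`, in which C7 and C3 are terminal methylene carbons and C2 and C9 are the inner carbons. The acetate ester group is still on C9, and its own bonds are drawn alike on both sides. The sulfur unit comes away as sulfur dioxide, `O=[S:4]=[O:5]`, which holds S4, O5 and the oxygen that stood outside the ring. At the saddle point the reacting atoms form a ring of six atoms, and the shape of the transition state is exo.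

A bond's progress is the share made of its change in Wiberg bond order from end to end of the path; the energies, electronic, in the gas phase, at B3LYP-D3(BJ)/def2-SVP, count from the minimum at the reactant end of the path. This step's barrier is 17.8 kcal/mol and its reaction energy +3.7 kcal/mol. The saddle point has C3-S4 at 2.30 Å (bond order 0.41) and C7-O5 at 1.96 Å (bond order 0.40). There the two breaking bonds have come 55% of their way on the mean; in its class, 276 steps computed alike, the median is 55% and eight of ten lie between 53% and 57%: this step lies inside that span. Cut in two at their median reaction energy, +7.3 kcal/mol, these steps part so: the less uphill half has its saddle points at a median of 54%, the other half at 56%: in this class the bonds have come less far at the saddle points of the less uphill steps; this step is of the less uphill half. Three classes, computed alike and ordered by their median reaction energies, each with that median and, behind it, the median of how far the bonds have come at its saddle points: an uncatalysed four-centre hydrosilylation of a carbonyl group, 44 steps: -36.5 kcal/mol, 42%; a 1,3-dipolar cycloaddition of a diazo compound to a nitrile, 61 steps: -9.4 kcal/mol, 33%; this step's class, 276 steps: +7.3 kcal/mol, 55%. Eight of ten or more of the steps of this step's class keep within 2 points of its median; allow for as much on a next step of the class; less far the less uphill that next step is.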